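`Cl[C:1]#[N+:6][O-:5].COC[C:7](C(=O)OC)=[CH2:8]`

Chlorine is the one substituent on C1 of `Cl[C:1]#[N+:6][O-:5]`, and it is the only atom in this molecule outside a three-atom chain of C1, N6 and O5. C1 is triply bonded to N6, which carries a formal positive charge. O5 stands at the end of the chain, singly bonded to N6, and carries a formal negative charge. The partner is `COC[C:7](C(=O)OC)=[CH2:8]`, whose reacting atoms are the two carbons of its double bond. C8 is a bare methylene end, with two hydrogens and no other group. C7 carries no hydrogen and bears two groups: a methyl ester, attached through its carbonyl carbon, and a methoxymethyl group, attached through its methylene carbon. The ether oxygen of that group therefore stands one carbon away from C7.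

The two ends of the three-atom chain meet the two carbons of the double bond. Two bonds form: C1-C7 forms between the chlorine-bearing carbon and the carbon with the two groups, and O5-C8 forms between the terminal oxygen and the methylene end. C1-N6 drops to a double bond, and C7-C8 drops to a single bond. No atom is lost, and every atom of both molecules reappears in `COC[C@@:7]1(C(=O)OC)[C:1](Cl)=[N:6][O:5][CH2:8]1`.

This product contains a ring of five members, which runs O5, N6, C1, C7, C8 and back to O5. The formal charges on N6 and O5 are gone. Chlorine stays on C1, which is now doubly bonded to N6 within the ring. The ester and the methoxymethyl group both stay on C7, a ring carbon with four different groups around it, drawn as one configuration. C8 is the ring methylene, bonded to C7 and O5.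

This reaction's class has a card, which rests on 48 reactions of our own computing; each is, as drawn, a 1,3-dipolar cycloaddition of a nitrile oxide to an alkene, and has a path that joins its two ends; all of them are computed here along the path that bonds the substituted carbon of the alkene to the carbon end of the dipole, pair a nitrile oxide with a 1,1-disubstituted alkene, and vary in the group on the nitrile oxide's carbon and in the group on the acrylate carbon that bears the ester. A barrier counts from the separated molecules; all energies are electronic, at ωB97M-V/def2-TZVP//B3LYP-D3(BJ)/def2-SVP in the gas phase. The card's barriers have a median of 11.9 kcal/mol; eight of ten lie between 9.2 kcal/mol and 14.7 kcal/mol. With each member left out in turn, the median of the others misses its barrier by 1.8 kcal/mol on the mean and comes within two kcal/mol for 58% of them. Left out in its turn, this reaction is given 11.9 kcal/mol. Computed for this reaction itself, the barrier is 8.9 kcal/mol. That lies under the lower end of the span of the card's middle eight tenths. The estimate came out 3.0 kcal/mol too high, a miss larger than the card's mean error of 1.8 kcal/mol. At the saddle point, C1-C7: between 2.20 Å and 2.29 Å in eight of ten of the card's reactions, 2.24 Å by the card's estimate, 2.33 Å in the calculation; O5-C8: between 2.11 Å and 2.25 Å in eight of ten of the card's reactions, 2.20 Å by the card's estimate, 2.28 Å in the calculation. Judged by how far the bond changes have come, the transition state is early.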